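The question is which bonds change in the step `FC(F)(F)[C:8]1=[C:1](Cl)[C:7](=[O:4])[C:9](=[O:3])[O:6]1>>[O+:3]#[C-:9].FC(F)(F)[C:8](=[O:6])[C:1](Cl)=[C:7]=[O:4]` and how high its barrier is.

No bond forms between atoms that were separate; two bonds break, O6-C9 and C9-C7. Both end at C9, so C9 leaves with O3 as `[C-:9]#[O+:3]`. The reactant `[O:3]=[C:9]1[O:6][C:8](C(F)(F)F)=[C:1](Cl)[C:7]1=[O:4]` is a five-membered ring of C8, C1, C7, C9 and O6. C8 carries the trifluoromethyl group and is joined by a double bond to C1, which carries the chlorine. C7 is the ketone carbon with O4, C9 is the ester carbonyl carbon with O3, and O6 is the ring oxygen that links C9 back to C8.

Taking C9 out of this ring leaves an open chain running O6, C8, C1, C7, O4, and the drawn bonds of that chain have to be rewritten. O6 keeps one neighbour, C8, and O6-C8 rises to a double bond, which makes C8 a ketone carbon beside the trifluoromethyl group. C1-C8 drops to a single bond. C7 is cut from C9, and C7-C1 rises to a double bond, so that C7 has two double bonds, one to C1 and one to O4. C7-O4 is drawn double on both sides. The chlorine stays on C1 and the trifluoromethyl group stays on C8. In the departing fragment, C9-O3 rises to a triple bond. The chain is the ketene `O=C=C(Cl)C(=O)C(F)(F)F`. One molecule goes in and two come out, all in the same step, with one saddle point between them. What remains is the height of that saddle point.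

Each number in a solvent rests on single points at the gas-phase geometries, in electronic energy at B3LYP-D3(BJ)/def2-SVP, and is set against the gas phase; the barrier is counted from the minimum at the reactant end of the path; up to 0.5 kcal/mol counts as about the same. For this loss of carbon monoxide from the ring, the calculation finds a barrier of 27.6 kcal/mol in the gas phase. In the conductor-like model acetonitrile raises the barrier by 1.7 kcal/mol and toluene raises it by 0.9 kcal/mol. In SMD acetonitrile raises the barrier by 3.0 kcal/mol and toluene raises it by 2.0 kcal/mol. For acetonitrile SMD leaves the barrier 1.3 kcal/mol above the conductor-like model's, the larger of the two gaps between the models. The charges are IAO charges. The labelled atoms are the five ring atoms C8, C1, C7, C9 and O6 of the reactant as drawn, with the oxygens O3 and O4 on its two carbonyl groups; at them O6-C9 and C9-C7 break, O6-C8 rises to a double bond, C7-C1 rises to a double bond, C9-O3 rises to a triple bond, C1-C8 drops to a single bond, and C7-O4 is drawn double on both sides. Signs aside, the labelled atoms bear about as much charge at the transition state as at the reactant end of the path. Take 100 steps computed alike whose labelled atoms bear about as much charge, signs aside, at the transition state: acetonitrile in the conductor-like model lowers the barrier in 48 of them, leaves it about the same in 35 and raises it in 17; this step is among the 17 with the higher barrier; in SMD acetonitrile raises this step's barrier.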